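Start with me at the reactant end of the path, where you have two molecules on the board: the alkyne `C#CC(C)(C)C(=O)C(F)(F)F` and the sulfenic acid `CSO`. Here is the whole reaction, with labels on the reacting atoms: `CC(C)(C(=O)C(F)(F)F)[C:2]#[CH:8].C[S:5][OH:9]>>CC(C)(C(=O)C(F)(F)F)/[CH:2]=[CH:8]/[S@@:5](C)=[O:9]`. Write the labels on your own copy; we use them from here on.

As drawn, from left to right, this step is a syn addition of a sulfenic acid to an alkyne over five centres, giving the vinyl sulfoxide.

Now read the alkyne with me. C2 and C8 are the two carbons of the triple bond. C8 carries one hydrogen. C2 is joined to a carbon with two methyl groups and a ketone, and the ketone carbon bears the trifluoromethyl group. Turn to the sulfenic acid: S5 carries a methyl group and O9, and O9 carries H9. Notice where each atom starts out: C2 and C8 come from the alkyne, while S5, O9 and H9 all come from the sulfenic acid.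

Compare the two sides of the arrow. In the drawn product, the former H9 is bonded to C2 and S5 is bonded to C8. So C2-H9 forms, C8-S5 forms and O9-H9 breaks: two bonds form, one breaks. Between C2 and C8 you draw a triple bond on the left and a double bond on the right, and between S5 and O9 a single bond on the left and a double bond on the right. Two matters are open: where the transition state stands, and how these three bonds keep time with one another.

For everything that comes, unless something else is named, barriers are counted from the complex of the two partners and given in electronic energy, in the gas phase, at B3LYP-D3(BJ)/def2-SVP. Also, the charges are IAO charges and the bond orders are of Wiberg's kind, in the IAO basis.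

Walk with me along the path now, and keep your eye on C2-H9, O9-H9 and C8-S5. The point at 50% of the stretch of the path in which the bonds change has an electronic energy at B3LYP-D3(BJ)/def2-SVP in the gas phase of 15.8 kcal/mol above the complex of the two partners, with 1.57 Å for C2-H9 (bond order 0.25), 2.33 Å for C8-S5 (0.40), 1.08 Å for O9-H9 (0.61).

Where does the transition state lie? The transition state comes at 52% of the stretch of the path in which the bonds change. How high does that put it? The calculation gives a barrier of 15.8 kcal/mol at B3LYP-D3(BJ)/def2-SVP in the gas phase, in electronic energy, above the complex of the two partners. Beside that number stands a barrier of 18.5 kcal/mol at ωB97M-V/def2-TZVP//B3LYP-D3(BJ)/def2-SVP in the gas phase, in electronic energy, above the complex of the two partners.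

How far have the three bonds come there? At the transition state the three forming and breaking bonds stand, on average, at 38% of their change in bond order; under 40% counts as early and over 60% as late, so it is early; the per cent of the stretch measures something else, the place on the way. The path has a single stage.

H9 is the atom common to C2-H9 and O9-H9, and that pair is the one to ask about next. Do these two bonds change together or one after the other? Along the path O9-H9 and C2-H9 change together. C2-H9 reaches half of its change at 56% of the stretch of the path in which the bonds change, and O9-H9 reaches half of its change at 56% of that stretch. And C8-S5? C8-S5 reaches half of its change at 52% of that stretch.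

Now look at H9 and S5 again, on the far side of the saddle point. The point at 73% of the stretch of the path in which the bonds change has an electronic energy at B3LYP-D3(BJ)/def2-SVP in the gas phase of 0.3 kcal/mol above the complex of the two partners, with 1.12 Å for C2-H9 (bond order 0.80), 2.11 Å for C8-S5 (0.71), 1.67 Å for O9-H9 (0.11).

The point at 73% of that stretch is not the path's end: its energy stands 18.4 kcal/mol above the minimum at the product end of the path. For the whole step, the calculation finds a reaction energy of -18.1 kcal/mol at B3LYP-D3(BJ)/def2-SVP in the gas phase, in electronic energy, between the minima at the two ends of the path. The def2-SVP basis is too small for the bonds of oxidised sulfur. This step's reaction energy is better taken from ωB97M-V/def2-TZVP, which on the same geometries gives -26.1 kcal/mol.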